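Which bonds have to be made and broken in `COC(=O)O[C@H]1C[C@H:6]2[CH:7]=[N:5][C@:9]1(C)[N:2]=[N:3]2>>COC(=O)O[C@H]1C[CH:6]=[CH:7][N:5]=[C:9]1C.[N:3]#[N:2]`? Two have to break, C9-N2 and N3-C6, and no new bond forms between atoms that were apart. Four further bonds keep their atoms and change their order, and we will come to those in a moment.

What does the reactant look like? Take it apart with me. C6 and C9 are the two bridgeheads of a bicyclic skeleton, and three bridges of two atoms each run between them. One bridge is the pair N2 and N3, joined by a double bond, with N2 on C9 and N3 on C6. Another is the pair C7 and N5, also joined by a double bond, with C7 on C6 and N5 on C9. The third is a pair of saturated carbons: a methylene group on C6 and, on C9, a ring carbon that carries the methyl carbonate group. C9 bears a methyl group as well, and C6 bears a hydrogen.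

Now cut C9-N2 and N3-C6. What leaves? The nitrogen bridge departs as dinitrogen, and N2-N3 rises to a triple bond. What happens on the ring that stays behind? C9-N5 rises to a double bond, C6-C7 rises to a double bond, and C7-N5 drops to a single bond. You are left with a six-membered ring in which C6, C7, N5 and C9 stand in a row, with double, single and double bonds along that chain. The methyl group stays on C9, and the carbonate-bearing carbon and the methylene group stay in the ring. C6 and C9 are stereocentres in the reactant and are stereocentres no longer in the product.

So how high is the pass that leads there?

Each number in a solvent rests on single points at the gas-phase geometries, in electronic energy at B3LYP-D3(BJ)/def2-SVP, and is set against the gas phase; the barrier is counted from the minimum at the reactant end of the path; up to 0.5 kcal/mol counts as about the same. For the loss of dinitrogen from this skeleton, the calculation gives a barrier of 6.7 kcal/mol in the gas phase. In acetonitrile the conductor-like model raises the barrier by 1.8 kcal/mol and SMD raises it by 2.3 kcal/mol. In toluene the conductor-like model raises the barrier by 1.0 kcal/mol and SMD raises it by 1.1 kcal/mol. Of the two solvents in the conductor-like model, acetonitrile gives the higher barrier, by 0.8 kcal/mol. By charge is meant the IAO charge. The labelled atoms are, as drawn, N2 and N3 of the nitrogen bridge, the bridgeheads C6 and C9, and C7 and N5 of the other unsaturated bridge; at them C9-N2 and N3-C6 break, N2-N3 rises to a triple bond, C9-N5 and C6-C7 rise to double bonds, and C7-N5 drops to a single bond. At the transition state the labelled atoms bear about as much charge, signs aside, as at the reactant end of the path. Take 100 steps computed alike whose labelled atoms bear about as much charge, signs aside, at the transition state: acetonitrile in the conductor-like model lowers the barrier in 51 of them, leaves it about the same in 33 and raises it in 16; this step is among the 16 with the higher barrier; in SMD acetonitrile raises this step's barrier.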